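`CC[C:2](=[C:7]=[O:10])[C:6](C)=[O:9].CO[C:8]#[CH:1]>>CC[c:2]1[c:7](=[O:10])[cH:1][c:8](OC)[o:9][c:6]1C`

`C[C:6](=[O:9])[C:2](c1cccnc1)=[C:7]=[O:10].CO[C:8]#[CH:1]>>CO[c:8]1[o:9][c:6](C)[c:2](-c2cccnc2)[c:7](=[O:10])[cH:1]1`

Read from left to right, both reactions drawn here are of one class: each is a [4+2] cycloaddition of an alpha-oxoketene with an alkyne to a 4H-pyran-4-one.

Both reactions use the same terminal alkyne, with a methoxy group on C8 and a hydrogen on C1, and both use an alpha-oxoketene with the same reacting parts. In each, the central carbon C2 is double-bonded to the ketene carbon C7, which is double-bonded to O10. C2 also carries an acetyl group, with C6 double-bonded to O9 and a methyl group on C6. Two bonds form, the same two in the ethyl member and the 3-pyridyl member: O9-C8 joins the acetyl oxygen to the alkyne carbon that bears the methoxy group, and C7-C1 joins the ketene carbon to the alkyne carbon that bears hydrogen. No atom leaves. Within the new ring, O9-C6 drops to a single bond, C2-C7 drops to a single bond, and C6-C2 rises to a double bond. C8-C1, a triple bond in the alkyne, is a double bond in the product. The one group that differs stands on C2: an ethyl group in the ethyl member, and in the 3-pyridyl member a pyridine ring joined through a carbon that is not next to its nitrogen. C2 itself forms neither new bond; it is directly bonded to C7, one end of C7-C1. Each product is a six-membered ring holding one ring oxygen. Around it run O9, C8, C1, C7, C2 and C6, with the methoxy group on C8, O10 double-bonded to C7, the methyl group on C6 and the varied group on C2.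

The two barriers have the same kind of zero: the separated molecules; the level and the medium stay the same throughout: B3LYP-D3(BJ)/def2-SVP, in the gas phase; which barrier is the lower is said only for gaps over 1.0 kcal/mol; one set of geometries, from B3LYP-D3(BJ)/def2-SVP, serves both kinds of energy, and the harmonic frequencies come from there too; a free energy here means 298.15 K and an ideal gas at 1 atm for every molecule; from two separated molecules a barrier in free energy also counts the free motion that is lost when the two move as one at the saddle point, which the electronic energy leaves out.

The ethyl member comes to a barrier of 7.2 kcal/mol in electronic energy, the 3-pyridyl member to one of 5.6 kcal/mol, a gap of 1.6 kcal/mol with the 3-pyridyl member as the lower.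

In free energy the calculation gives 20.9 kcal/mol for the ethyl member and 18.6 kcal/mol for the 3-pyridyl member: the two lie 2.3 kcal/mol apart, and the 3-pyridyl member has the lower barrier.

The change from electronic energy to free energy moves the ethyl member's barrier by +13.7 kcal/mol and the 3-pyridyl member's by +13.0 kcal/mol: the gap (the 3-pyridyl member's barrier less the ethyl member's) goes from -1.6 kcal/mol to -2.3 kcal/mol and so moves by 0.7 kcal/mol.

With 299 pairs of 216 reactions of this class counted, 12.7 kcal/mol is the median size of a barrier's move and 0.5 kcal/mol that of a gap's; eight of ten gaps move by 0.8 kcal/mol or less; where the gap is called in electronic energy, in 196 pairs, the order holds in free energy in 170, turns in none and is too close to call in 26; the count takes in this pair too.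

Should a further pair of this class come up, carry the gap over from electronic energy to free energy unchanged and allow 0.8 kcal/mol, which covers eight cases of ten; against a gap's 0.5 kcal/mol, a barrier's own median move is 12.7 kcal/mol: twice as much or more; none of these numbers says how accurate the harmonic treatment is.

This pair's gap moves by 0.7 kcal/mol, within the allowance of 0.8 kcal/mol; the 3-pyridyl member has the lower barrier in electronic energy and in free energy alike: the order holds.

How often such an estimate holds was counted on some computed cases of the class; for further cases it may hold less often.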